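The forecaster thought first of a ring of four atoms closing. In `C/[C:2](N)=[C:5](/N)[C:6](O)=[O:8]` the carbonyl oxygen O8 of the acid group stands at one end of a chain of four atoms, O8, C6, C5 and C2, and the carbon C2, which bears a methyl group and an amino group, stands at the other end. In `C[C:2]1(N)[O:8][C:6](O)=[C:5]1N` these two ends are joined. The C2-O8 bond forms, C5-C2 drops to a single bond, C6-C5 rises to a double bond, and C6-O8 drops to a single bond.

How costly would such a closure be? The forecaster reasoned that a conjugated chain would be given up for a small ring with a double bond inside it. It reasoned that the ends of the chain would have to twist to let carbon and oxygen overlap, which should break conjugation further. The forecaster argued that the amino group on C2 would make this carbon unwelcoming to the incoming oxygen. The amino group on C5 and the hydroxyl group on C6 were expected to soften the cost of the product somewhat, and the forecaster judged that this would leave the step costly. A high barrier was therefore expected.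

Where on the path would the saddle point lie? The forecaster reasoned that a costly closure should have a transition state that looks like the product. The new carbon-oxygen bond was expected to be short already, though still longer than an ordinary single bond.

What does the geometry look like? The calculation gives a C2-O8 distance of 1.85 Å at the transition state, and then a C2-O8 distance of 1.59 Å at the product end of the path.

How far have the bonds changed at that point? A word on definitions: the charges are IAO charges and the bond orders are of Wiberg's kind, in the IAO basis, at B3LYP-D3(BJ)/def2-SVP. The calculation finds C2-O8 with a bond order of 0.48 at the transition state, and C2-O8 has made 65% of its change in bond order. Along the rest of the chain it gives C5-C2 with a bond order of 0.95, C6-C5 with a bond order of 1.51 and C6-O8 with a bond order of 1.19.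

What of the charges on the two ends? The calculation gives C2 with a charge of 0.19 e at the reactant end of the path and O8 with a charge of -0.50 e. At the saddle point it gives C2 with a charge of 0.32 e at the transition state and O8 with a charge of -0.53 e.

How high is the climb? On the convention: barriers are counted from the minimum at the reactant end of the path; unless something else is named they are given in electronic energy, in the gas phase, at ωB97M-V/def2-TZVP//B3LYP-D3(BJ)/def2-SVP. The calculation gives a barrier of 46.0 kcal/mol in electronic energy above the minimum at the reactant end of the path at ωB97M-V/def2-TZVP//B3LYP-D3(BJ)/def2-SVP in the gas phase. For the step as a whole it gives a reaction energy of 43.7 kcal/mol in electronic energy between the minima at the two ends of the path at ωB97M-V/def2-TZVP//B3LYP-D3(BJ)/def2-SVP in the gas phase.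

Now the guesses, one at a time. On the energy: the blind forecast of 46.0 kcal/mol for the barrier in electronic energy above the minimum at the reactant end of the path at ωB97M-V/def2-TZVP//B3LYP-D3(BJ)/def2-SVP in the gas phase came out exactly right, which counts as a hit. On the new bond: the blind forecast of 1.85 Å for C2-O8 at the transition state came out exactly right, which counts as a hit. On the place of the saddle point: the blind forecast that the transition state would be late holds: the saddle point is late.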